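Three bonds change in `N#CC[C:5]#[CH:2].C[S:4][OH:3]>>C[S@:4](/[CH:2]=[CH:5]/CC#N)=[O:3]`: C5-H3 and C2-S4 form, and O3-H3 breaks. The step drawn here, read from left to right, is a syn addition of a sulfenic acid to an alkyne over five centres, giving the vinyl sulfoxide. Partner A is `[CH:2]#[C:5]CC#N`, which bears C2 and C5, and partner B is `C[S:4][OH:3]`, which bears O3, S4 and H3.

I start with what sits on the reacting atoms. C2 carries only its own hydrogen, and C5 carries the methylene group that bears the cyano group. S4 carries a methyl group, and O3 carries H3. In the drawing, C5-C2 goes from a triple bond to a double bond, and the sulfur ends up with a double bond to its oxygen. H3 has to pass from O3 to C5 while S4 attaches to C2.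

That leaves plenty to ask. Does all this happen in one go, or does an intermediate sit along the way? How far has each bond come at the saddle point? Which partner hands over electrons, and what does it cost to bend each one into shape? How high is the climb, and where does the step end?

Take the path itself: the path runs in one stage. The optimised structure at the saddle point has 1.55 Å for C5-H3 and 2.34 Å for C2-S4 and 1.10 Å for O3-H3 at the transition state. For comparison, the finished product has a C5-H3 distance of 1.10 Å at the product end of the path and a C2-S4 distance of 1.81 Å.

How far has each bond travelled? Charges are IAO charges and bond orders are Wiberg bond orders in the IAO basis, at B3LYP-D3(BJ)/def2-SVP. C2-S4 has made 47% of its change in bond order at the transition state, C5-H3 has made 30% of its change in bond order and O3-H3 has made 31% of its change in bond order. In plain bond orders, the bond order of C5-H3 at the transition state, 0.28, is smaller than that of C2-S4, 0.41. Between the two alkyne carbons the structure has a bond order of 2.38 for C5-C2 at the transition state.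

And the two bonds to H3? Along the path O3-H3 and C5-H3 change together. In the motion across the saddle, the calculation finds a single imaginary frequency of 410i cm-1, and C5-H3 makes up 63% of the stretching of the three forming and breaking bonds in the imaginary mode.

Where on the path does this put the saddle point? On average the three forming and breaking bonds stand at 36% of their change in bond order at the transition state, and the saddle point is early.

Now the electrons. Partner B has given up 0.22 e of charge at the transition state, and partner A has taken up 0.22 e of charge at the transition state. Take the sulfur, which has a charge of 0.33 e on S4 at the reactant end of the path and a charge of 0.64 e on S4 at the transition state.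

That brings me to the energies. Unless something else is named, an energy here is an electronic energy at ωB97M-V/def2-TZVP on geometries from B3LYP-D3(BJ)/def2-SVP in the gas phase and a barrier is counted from the complex of the two partners. The bending question comes with its own accounting. In the calculation, the 18.8 kcal/mol of electronic energy to distort partner A, the 11.7 kcal/mol of electronic energy to distort partner B and the electronic interaction energy of -23.4 kcal/mol between them add up to the barrier of 7.1 kcal/mol in electronic energy above the separated molecules at B3LYP-D3(BJ)/def2-SVP in the gas phase.

For the step itself, the calculation gives a barrier of 18.2 kcal/mol above the complex of the two partners, in electronic energy at ωB97M-V/def2-TZVP//B3LYP-D3(BJ)/def2-SVP in the gas phase. At the far end of the step comes a -29.1 kcal/mol reaction energy between the minima at the two ends of the path, in electronic energy at ωB97M-V/def2-TZVP//B3LYP-D3(BJ)/def2-SVP in the gas phase.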